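The bonds to be made and broken, by their atom labels, can be read off this reaction: `CCC[C:7](=[CH2:2])[N-:9][N+:3]#[C:8]C>>CCC[C:7]1=[N:9][N:3]=[C:8](C)[CH2:2]1`. As drawn, from left to right, this step is a 1,5-electrocyclisation of an N-vinyl nitrile imine.

C8-C2 is the one new bond, and no pair of bonded atoms in the reactant comes apart. The rest of the change lies in the bond orders along a chain. In the reactant that chain runs C2, C7, N9, N3, C8, five heavy atoms in a row, and the molecule has no ring. C2 is a terminal methylene carbon, joined by a double bond to C7. C7 carries the propyl group and a single bond to N9. N9 has a formal negative charge and two neighbours, C7 and N3. N3 has a formal positive charge, with a single bond to N9 and a triple bond to C8. C8 carries the methyl group. The two ends of the chain are C2 and C8, and these are the two atoms of the new bond.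

C8-C2 closes the chain. C7-C2 drops to a single bond. N9-C7 rises to a double bond. C8-N3 is a triple bond as drawn in the reactant and a double bond as drawn in the product. N9-N3 is drawn as a single bond on both sides of the arrow. No hydrogen changes its atom. What is new in the product is a five-membered ring with no formal charges, in which the methylene carbon C2 is bonded to both C7 and C8.

Counted from the reactant at its lowest located minimum; in this class one molecule passes through the saddle point; all at B3LYP-D3(BJ)/def2-SVP, geometries and harmonic frequencies too, as an ideal gas at 298.15 K and 1 atm. The Gibbs free energy of activation is the electronic barrier plus the changes in zero-point energy and thermal enthalpy, plus the entropy term, which is minus the temperature times the change in entropy. 18.1 kcal/mol in electronic energy, 17.8 kcal/mol in free energy: a correction of -0.3 kcal/mol. 99 reactions of the class are counted: their median correction is +0.7 kcal/mol, and four of five run from -0.1 kcal/mol to +1.2 kcal/mol; here it lies under that range. A margin of 0.8 kcal/mol around the electronic barrier plus 0.7 kcal/mol took in at least four in five of these reactions: keep it for a further reaction. For this reaction the sum is 18.8 kcal/mol, the computed barrier 17.8 kcal/mol: a gap of 1.0 kcal/mol, outside the margin.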